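What is actually on the page, before any energy enters? The reaction as drawn is `Clc1ccccc1S[C:2]([O:6][CH2:5][CH:9]=[CH2:4])=[S:3]>>Clc1ccccc1S[C:2](=[O:6])[S:3][CH2:4][CH:9]=[CH2:5]`. Read the left side with care. C2 carries three groups: a sulfur bound to a benzene ring that has a chlorine on the neighbouring ring carbon, the oxygen O6, and S3, which is doubly bonded to C2. O6 holds the allylic chain, which runs from the methylene C5 through C9 to the terminal C4, and the double bond of that chain joins C9 and C4. On the right, S3 holds C4, the double bond of the chain joins C5 and C9, and C2 is doubly bonded to O6. The sulfur with the chlorinated ring stays on C2 on both sides.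

What must change to get from left to right? S3-C4 forms and O6-C5 breaks. C2-O6 rises to a double bond and S3-C2 drops to a single bond. C5-C9 rises to a double bond and C9-C4 drops to a single bond. As drawn, from left to right, this step is a concerted [3,3] rearrangement of an O-allylic thiono compound to the S-allylic thiolo compound.

Where was this path located, and what rests on that choice? The saddle point and the minima on both sides were optimised at B3LYP-D3(BJ)/def2-SVP, and every other level here is a single point on those geometries. At the saddle point the reacting atoms form a ring of six atoms, in a chair shape. How much does the barrier depend on the level at which the energy is taken? Barriers are counted from the reactant at its lowest located minimum; unless something else is named they are given in electronic energy, in the gas phase, at B3LYP-D3(BJ)/def2-SVP.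

What does going to M06-2X/6-31G(d) do? Here, going from B3LYP-D3(BJ)/def2-SVP to M06-2X/6-31G(d)//B3LYP-D3(BJ)/def2-SVP, in electronic energy in the gas phase, raises the barrier, counted from the reactant at its lowest located minimum, by 6.6 kcal/mol. And what does M06-2X/def2-TZVP do? In the calculation, going from B3LYP-D3(BJ)/def2-SVP to M06-2X/def2-TZVP//B3LYP-D3(BJ)/def2-SVP, in electronic energy in the gas phase, raises the barrier, counted from the reactant at its lowest located minimum, by 6.6 kcal/mol.

A shift is a difference, and the height itself remains to be asked for. How high is the barrier at each level, B3LYP-D3(BJ)/6-31G(d) included? Across the four levels, the barrier in electronic energy above the reactant at its lowest located minimum in the gas phase, always with the saddle point and the minima on both sides as optimised at B3LYP-D3(BJ)/def2-SVP, comes to 24.5 kcal/mol at B3LYP-D3(BJ)/def2-SVP, 23.5 kcal/mol at B3LYP-D3(BJ)/6-31G(d), 31.1 kcal/mol at M06-2X/6-31G(d) and 31.1 kcal/mol at M06-2X/def2-TZVP.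

Now the reaction energies: where does `C=CCSC(=O)Sc1ccccc1Cl` lie relative to `C=CCOC(=S)Sc1ccccc1Cl`? The step comes out with a reaction energy of -11.7 kcal/mol at B3LYP-D3(BJ)/def2-SVP in the gas phase, in electronic energy, between the reactant and the product, each at its lowest located minimum. Next in line stands a reaction energy of -11.7 kcal/mol at B3LYP-D3(BJ)/6-31G(d)//B3LYP-D3(BJ)/def2-SVP in the gas phase, in electronic energy, between the reactant and the product, each at its lowest located minimum. Then comes a reaction energy of -10.1 kcal/mol at M06-2X/6-31G(d)//B3LYP-D3(BJ)/def2-SVP in the gas phase, in electronic energy, between the reactant and the product, each at its lowest located minimum. Last comes a reaction energy of -11.9 kcal/mol at M06-2X/def2-TZVP//B3LYP-D3(BJ)/def2-SVP in the gas phase, in electronic energy, between the reactant and the product, each at its lowest located minimum.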